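`Cl[C:7]1=[CH:9][CH:11]=[CH:10][CH2:8][CH2:5]1.[CH:2]#[CH:4]`

I can see that H8-C2 and H5-C4 have to be made and that H8-C8 and C5-H5 have to be broken in `Cl[C:7]1=[CH:9][CH:11]=[CH:10][CH2:8][CH2:5]1.[CH:2]#[CH:4]>>Cl[c:7]1[cH:9][cH:11][cH:10][cH:8][cH:5]1.[CH2:2]=[CH2:4]`, but what is each molecule in this step?

The step drawn here, read from left to right, is a transfer of two hydrogens from a cyclohexadiene to an alkyne, drawn as one step.

On the left stands a six-membered carbon ring with double bonds C7-C9 and C11-C10; it is a chlorocyclohexadiene, with the chlorine on C7. C8 and C5 are neighbouring ring methylene carbons: H8 is one of the two hydrogens on C8, H5 one of the two on C5, and C5 is bonded to the chlorine-bearing C7. The partner is ethyne, whose carbons C2 and C4 carry one hydrogen each and share a triple bond. H8 passes from C8 to C2, and H5 passes from C5 to C4. On the right stand chlorobenzene and ethene. C2-C4 is a double bond in ethene. In the chlorobenzene ring, C8-C5, C8-C10, C5-C7 and C9-C11 gain double-bond character, and C8 and C5 carry one hydrogen each.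

Reaction energies are differences between the separate, relaxed molecules of the two sides; one set of geometries, optimised at B3LYP-D3(BJ)/def2-SVP, serves both levels; electronic energies in the gas phase are used throughout. At M06-2X/def2-TZVP this step's reaction energy is -48.7 kcal/mol; at ωB97M-V/def2-TZVP it is -49.1 kcal/mol; the shift is -0.4 kcal/mol. Over 46 counted steps of this class, the median shift is -0.8 kcal/mol, with eight of ten between -1.2 kcal/mol and -0.2 kcal/mol; among those counted, this step lies inside that span. With a further step of this class in hand, the estimate of the reaction energy at ωB97M-V/def2-TZVP is the value at M06-2X/def2-TZVP less 0.8 kcal/mol, give or take 0.6 kcal/mol, as far as that span reaches from the median; what the margin covers is the shift's spread among the counted steps, not the error of either level; in this class the margin exceeds half of the median shift (0.6 kcal/mol against 0.8 kcal/mol): eight of ten counted steps shift the same way, by anything from -1.2 kcal/mol to -0.2 kcal/mol, so the rule gives the direction rather than the size. This step by the rule: -48.7 kcal/mol less 0.8 kcal/mol comes to -49.5 kcal/mol; the value computed at ωB97M-V/def2-TZVP is -49.1 kcal/mol; the two values lie 0.4 kcal/mol apart, inside the margin; without the median shift the gap is the same, 0.4 kcal/mol.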